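`CC(C)O[C:5](=[O:3])[CH:2]=[C:6]=[O:10].FC(F)(F)[C:8]#[CH:1]>>CC(C)O[c:5]1[o:3][cH:1][c:8](C(F)(F)F)[c:6](=[O:10])[cH:2]1`

`c1ccc([C:5]([CH:2]=[C:6]=[O:10])=[O:3])cc1.FC(F)(F)[C:8]#[CH:1]>>FC(F)(F)[c:8]1[c:6](=[O:10])[cH:2][c:5](-c2ccccc2)[o:3][cH:1]1`

The pair shown is made of two reactions of a single class: from left to right as drawn, a [4+2] cycloaddition of an alpha-oxoketene with an alkyne to a 4H-pyran-4-one each time.

The isopropoxy member carries an isopropoxy group on C5, and the phenyl member carries a phenyl group on that same atom; this is the one change between the two reactions. The isopropoxy group is joined to C5 through its oxygen, the phenyl group through a ring carbon. On the left-hand side of each reaction stand two separate molecules. One is the alpha-oxoketene, an open chain: C5 is a carbonyl carbon with a double bond to O3 and a single bond to C2, and C2 is doubly bonded to the ketene carbon C6. The other is the alkyne, with a triple bond between C1 and C8. On the right-hand side stands one molecule, and it contains a six-membered ring with one oxygen in it. That ring consists of O3, C1, C8, C6, C2 and C5, in that sequence. The right-hand side has two bonds that the left-hand side lacks, O3-C1 and C6-C8, and none of the bonds of the left-hand side is gone. O3-C5 drops to a single bond, C2-C6 drops to a single bond, and C5-C2 rises to a double bond. C1-C8 is a double bond on the right-hand side. The changed group sits on C5 on each side, and C5 is itself an atom whose bonds change. C6 and C8 lie further off in the ring.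

One definition serves both members: right-hand side less left-hand side, taken between the separate, relaxed molecules of the two sides; the level B3LYP-D3(BJ)/def2-SVP and electronic energy are common to the four reaction energies; lower means further towards the negative; at 1.0 kcal/mol or less apart, two reaction energies are too close to call; the same structures, those optimised in the gas phase, are used in both media.

The reaction energies in the gas phase are -53.8 kcal/mol (the isopropoxy member) and -68.0 kcal/mol (the phenyl member): a difference of 14.2 kcal/mol, and the phenyl member lies lower.

For the reaction energy in a conductor-like polarizable continuum model of acetonitrile the calculation returns -56.0 kcal/mol for the isopropoxy member and -68.2 kcal/mol for the phenyl member; the phenyl member's reaction energy is the lower of the two, by 12.2 kcal/mol.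

The difference, the phenyl member's reaction energy less the isopropoxy member's, is what a formal exchange would cost or give: the phenyl member's reaction forwards together with the isopropoxy member's backwards.

Between the gas phase and the conductor-like model of acetonitrile the shifts in reaction energy are -2.2 kcal/mol for the isopropoxy member, -0.2 kcal/mol for the phenyl member; that takes the difference from -14.2 kcal/mol to -12.2 kcal/mol: a change of 2.0 kcal/mol.

From 229 reactions of this class 333 pairs were formed and counted: signs aside, the median is 0.9 kcal/mol for a reaction energy's shift and 0.4 kcal/mol for a difference's change, and 1.1 kcal/mol bounds the change in eight pairs out of ten; a lower member is named in the gas phase in 217 pairs; in the conductor-like model of acetonitrile that member stays lower in 196, gives way in 1, and the call is too close in 20; this pair is part of that count.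

If the pair is a new one of this class, take the difference as it stands in the gas phase and use that value in the conductor-like model of acetonitrile: eight pairs out of ten stay within 1.1 kcal/mol; in 196 of the 217 ranked pairs the lower member stays the same; the 0.4 kcal/mol of a difference compares with 0.9 kcal/mol for a reaction energy on its own: at least double; the counts compare one setting with the other and give no verdict on the continuum model.

The rule, applied to this pair, misses by 2.0 kcal/mol, outside the 1.1 kcal/mol allowed; in the gas phase as in the conductor-like model of acetonitrile, the lower reaction energy belongs to the phenyl member.

How often such an estimate holds was counted on some computed cases of the class; for further cases it may hold less often.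

The gas-phase reaction energies are better taken from ωB97M-V/def2-TZVP, which on the same geometries gives -47.8 kcal/mol for the isopropoxy member and -60.8 kcal/mol for the phenyl member.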